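The same two molecules stand at the start of both paths: the alkyne `COC(=O)CC(C)(C)[C:3]#[CH:1]` and `C[S:7][OH:4]`. In the alkyne, the triple bond joins the terminal carbon C1 to the internal carbon C3. C1 carries one hydrogen, while C3 is bound to a quaternary carbon bearing two methyl groups and a methylene group that leads on to the methyl ester. In the second molecule, sulfur S7 carries a methyl group and a hydroxyl group made up of O4 and H4.

What differs between the paths is where sulfur and hydrogen arrive on the triple bond. One path is drawn as `COC(=O)CC(C)(C)[C:3]#[CH:1].C[S:7][OH:4]>>COC(=O)CC(C)(C)/[CH:3]=[CH:1]/[S@@:7](C)=[O:4]`: C1-S7 forms, C3-H4 forms and O4-H4 breaks. Its product has sulfur on the terminal carbon, and each alkene carbon carries one hydrogen. The rival path is drawn as `COC(=O)CC(C)(C)[C:3]#[CH:1].C[S:7][OH:4]>>COC(=O)CC(C)(C)[C:3](=[CH2:1])[S@@:7](C)=[O:4]`: C3-S7 forms, C1-H4 forms and O4-H4 breaks. Its product has sulfur on the carbon next to the quaternary centre, and the chain ends in a terminal methylene group. Each path makes two bonds and breaks one in the same step, and the triple bond between C1 and C3 ends as a double bond, as does the single bond between S7 and O4. On each path, H4 goes to the carbon that receives no sulfur. The ester group appears in the same form on both sides of each reaction as drawn.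

Several questions are open. How far have the changing bonds come at each transition state? How high is each barrier? Where do the two transition states differ in the passage of H4?

Take the path that brings S7 to C1. Its saddle point shows lengths of 1.47 Å for C3-H4 and 2.34 Å for C1-S7 and 1.15 Å for O4-H4 at the transition state of the sulfur at less substituted carbon path. To follow the progress of each bond, a common measure is needed: the bond orders are of Wiberg's kind, in the IAO basis, at B3LYP-D3(BJ)/def2-SVP. On that measure, C1-S7 stands at 47% of its change in bond order at the transition state of the sulfur at less substituted carbon path, and C3-H4 stands at 35% of its change in bond order.

Now the rival path, which brings S7 to C3. The calculation places its saddle point at lengths of 1.44 Å for C1-H4 and 2.41 Å for C3-S7 and 1.16 Å for O4-H4 at the transition state of the sulfur at more substituted carbon path. In bond order, C3-S7 stands at 44% of its change in bond order, and C1-H4 stands at 39% of its change in bond order.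

How high does each path reach? The level is ωB97M-V/def2-TZVP//B3LYP-D3(BJ)/def2-SVP in the gas phase, the energies are given in electronic energy and a barrier is counted from the separated molecules, unless something else is named. Set side by side, the barrier in electronic energy above the separated molecules at ωB97M-V/def2-TZVP//B3LYP-D3(BJ)/def2-SVP in the gas phase on the sulfur at more substituted carbon path, 12.8 kcal/mol, and that on the sulfur at less substituted carbon path, 13.6 kcal/mol, are about the same. Expressed as a gap, the barrier in electronic energy above the separated molecules at ωB97M-V/def2-TZVP//B3LYP-D3(BJ)/def2-SVP in the gas phase of the sulfur at less substituted carbon path and that of the sulfur at more substituted carbon path lie 0.8 kcal/mol apart, which counts as about the same. As for a verdict between the two, the sulfur at more substituted carbon path and the sulfur at less substituted carbon path lie too close to name a winner.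

What, then, can be said of the two saddle points, bond by bond? For the bond that breaks on both paths, the two paths are about the same in the O4-H4 distance and the share of its change in bond order that O4-H4 has made, all at the transition state. The two bonds at H4 can then be read on each path in turn. For the path that joins S7 to C1, O4-H4 and C3-H4 are about equally far along at the transition state of the sulfur at less substituted carbon path. For the path that joins S7 to C3, C1-H4 and O4-H4 are about equally far along at the transition state of the sulfur at more substituted carbon path.

The two products carry sulfur on different carbons, and that raises a question of its own: how do the two sides of each reaction compare? Here, the reaction energy in electronic energy between the separate, relaxed molecules of the two sides at ωB97M-V/def2-TZVP//B3LYP-D3(BJ)/def2-SVP in the gas phase on the sulfur at more substituted carbon path, -28.8 kcal/mol, is higher than that on the sulfur at less substituted carbon path, -31.2 kcal/mol. A second comparison of the two barriers closes the account: the barrier in electronic energy above the separated molecules at B3LYP-D3(BJ)/def2-SVP in the gas phase on the sulfur at more substituted carbon path, 5.0 kcal/mol, is lower than that on the sulfur at less substituted carbon path, 6.7 kcal/mol.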